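`N#CC[C:4]1=[C:9](C(F)(F)F)[CH2:3][C:5](=[O:8])[CH2:1]1>>N#CC[C:4]([C:9](C(F)(F)F)=[CH2:3])=[CH2:1].[C-:5]#[O+:8]`

`COc1cccc([C:4]2=[C:9](C(F)(F)F)[CH2:3][C:5](=[O:8])[CH2:1]2)c1>>COc1cccc([C:4]([C:9](C(F)(F)F)=[CH2:3])=[CH2:1])c1.[C-:5]#[O+:8]`

The two reactions shown share their class: either one, taken from left to right as drawn, is a cheletropic loss of carbon monoxide from a cyclic ketone to a diene.

Same core in both: the left-hand side is one molecule, a five-membered cyclic ketone with a trifluoromethyl group on one carbon of its ring double bond. Atom map: the ring runs C4, C9, C3, C5, C1 and back to C4. C4 and C9 share the double bond, C9 carries the trifluoromethyl group, and C5 is the carbonyl carbon, with O8 on it. The right-hand side is two molecules: an open-chain diene and carbon monoxide, which is C5 and O8. Gone on the right: C3-C5 and C1-C5, both broken. No bond appears between atoms that were unbonded on the left; the changes are in bonds already there. C3-C9 rises to a double bond, C4-C1 rises to a double bond, C9-C4 drops to a single bond, and C5-O8 rises to a triple bond. C3 and C1 are now the methylene ends of the diene. The one changed group is the one on C4. In the cyanomethyl member it is a methylene bearing a cyano group; in the 3-methoxyphenyl member, a benzene ring bound through one ring carbon, with a methoxy group meta to that carbon. On the left the group sits directly on C4, an atom whose bonds change, two bonds from C5. On the right it sits on that same atom, now an inner carbon of the diene.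

What is compared throughout is the reaction energy at B3LYP-D3(BJ)/def2-SVP in the gas phase; reaction energies are ranked with their signs, the more negative being the lower, and not ranked at 1.0 kcal/mol or less apart; for both members the reaction energy is taken between the separate, relaxed molecules of the two sides, right-hand side less left-hand side; the same structures, optimised at B3LYP-D3(BJ)/def2-SVP, are used for both kinds of energy, and the harmonic frequencies come from that level; in the free energies the temperature is 298.15 K and each molecule is an ideal gas at 1 atm; where one molecule becomes two, vibration is traded for the free motion of a further molecule, and the entropy so gained puts the reaction energy in free energy below the electronic one.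

For the reaction energy in electronic energy the calculation returns 31.4 kcal/mol for the cyanomethyl member and 33.1 kcal/mol for the 3-methoxyphenyl member; the cyanomethyl member's reaction energy is the lower of the two, by 1.7 kcal/mol.

In free energy the cyanomethyl member shows a reaction energy of 17.9 kcal/mol, the 3-methoxyphenyl member one of 18.2 kcal/mol; neither is named as the lower, since 0.3 kcal/mol is too close to call.

On paper, the 3-methoxyphenyl member's reaction forwards and the cyanomethyl member's backwards add up to an exchange, whose energy is the 3-methoxyphenyl member's reaction energy less the cyanomethyl member's.

As the kind of energy changes, the cyanomethyl member's reaction energy shifts by -13.5 kcal/mol, the 3-methoxyphenyl member's by -14.9 kcal/mol; the difference reads +1.7 kcal/mol in electronic energy and +0.3 kcal/mol in free energy and so changes by 1.4 kcal/mol.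

For this class the count runs over 320 pairs, which draw on 264 reactions: the median shift of a reaction energy is 14.8 kcal/mol in size, the median change of a difference 0.3 kcal/mol; eight in ten differences change by 0.7 kcal/mol or less; a lower member is named in electronic energy in 192 pairs; in free energy that member stays lower in 163, gives way in none, and the call is too close in 29; this pair is one of the pairs counted for the class.

Looking ahead to the next pair of this class, estimate the difference in free energy by the one in electronic energy; eight times out of ten the two lie within 0.7 kcal/mol; of the 192 ranked pairs the ranking survives in 163; single reaction energies are shifted at least twice as much, 14.8 kcal/mol against 0.3 kcal/mol in the median; agreement between the two settings is counted; the accuracy of the harmonic treatment is a separate matter.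

This pair's own difference changes by 1.4 kcal/mol between the two settings, outside the rule's 0.7 kcal/mol; in electronic energy the lower reaction energy belongs to the cyanomethyl member; in free energy the call is too close.

How often such an estimate holds was counted on some computed cases of the class; for further cases it may hold less often.

The electronic reaction energies are better taken from ωB97M-V/def2-TZVP, which on the same geometries gives +25.4 kcal/mol for the cyanomethyl member and +26.3 kcal/mol for the 3-methoxyphenyl member.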